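A student asks: how much does the barrier of this ring-forming reaction change when the group next to the aldehyde is swapped?

Let us take it patiently, and start with the one position that varies. It is the substituent on the carbon bonded to the aldehyde carbon, and four groups are tried there: fluoro, 3-fluorophenyl, pentafluorophenyl and 4-bromophenyl. Everything else stays the same from member to member.

Here is the fluoro member as drawn: `FC(F)(F)/[CH:6]=[CH:7]/[CH:3]=[CH2:5].FC[CH:1]=[O:8]>>FC[C@@H:1]1[CH2:5][CH:3]=[CH:7][C@H:6](C(F)(F)F)[O:8]1`. Look at the two partners one at a time. The diene `[CH2:5]=[CH:3]/[CH:7]=[CH:6]/C(F)(F)F` is common to all four members, with the trifluoromethyl group on C6 and a methylene end at C5. The aldehyde `[O:8]=[CH:1]CF` brings C1 and O8. Two bonds form, C5-C1 and C6-O8, and the reacting atoms form a ring of six atoms at the transition state. Walk round the product `FC[C@@H:1]1[CH2:5][CH:3]=[CH:7][C@H:6](C(F)(F)F)[O:8]1` and you meet C1, C5, C3, C7, C6 and O8. C1-O8 drops to a single bond, C5-C3 and C7-C6 each drop to a single bond, and C3-C7 rises to a double bond.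

Now compare the other aldehydes: `[O:8]=[CH:1]Cc1cccc(F)c1`, `[O:8]=[CH:1]Cc1c(F)c(F)c(F)c(F)c1F` and `[O:8]=[CH:1]Cc1ccc(Br)cc1`. As drawn, the members fall into two groups. The fluoro member has its halogen directly on the carbon beside C1. The other three have a benzene ring on that carbon, with the halogens out on the ring: one fluorine at the meta position, five fluorines covering every free ring position, or one bromine at the para position. In all four, the varied group is attached to a carbon that takes part in neither new bond.

That leaves some open questions. How high is each barrier? And what else changes from member to member?

Before any energy appears, note the setting, unless another is named: electronic energy, ωB97M-V/def2-TZVP//B3LYP-D3(BJ)/def2-SVP, the gas phase, with a barrier measured from the separated molecules. Set the fluoro member beside its first aryl neighbour, and the barrier in electronic energy above the separated molecules at ωB97M-V/def2-TZVP//B3LYP-D3(BJ)/def2-SVP in the gas phase for the 3-fluorophenyl member, 25.2 kcal/mol, is higher than that for the fluoro member, 24.1 kcal/mol. Among the remaining aryl members, the barrier in electronic energy above the separated molecules at ωB97M-V/def2-TZVP//B3LYP-D3(BJ)/def2-SVP in the gas phase for the pentafluorophenyl member, 25.2 kcal/mol, and that for the 4-bromophenyl member, 24.6 kcal/mol, are about the same. Across the four members, the calculation finds a range of 1.1 kcal/mol between the lowest and the highest value of the barrier in electronic energy above the separated molecules at ωB97M-V/def2-TZVP//B3LYP-D3(BJ)/def2-SVP in the gas phase in the series.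

Which other quantity changes from one member to the next? Take the reaction energy first, and keep the drawn groups in mind as you read. The fluoro aldehyde gives a reaction energy of -28.2 kcal/mol in electronic energy between the separate, relaxed molecules of the two sides at ωB97M-V/def2-TZVP//B3LYP-D3(BJ)/def2-SVP in the gas phase for the fluoro member. Turning to the aryl aldehydes, the ring with a single fluorine gives a reaction energy of -28.9 kcal/mol in electronic energy between the separate, relaxed molecules of the two sides at ωB97M-V/def2-TZVP//B3LYP-D3(BJ)/def2-SVP in the gas phase for the 3-fluorophenyl member. The ring with five fluorines comes out with a reaction energy of -29.3 kcal/mol in electronic energy between the separate, relaxed molecules of the two sides at ωB97M-V/def2-TZVP//B3LYP-D3(BJ)/def2-SVP in the gas phase for the pentafluorophenyl member. The 4-bromophenyl aldehyde, in its turn, has a reaction energy of -27.0 kcal/mol in electronic energy between the separate, relaxed molecules of the two sides at ωB97M-V/def2-TZVP//B3LYP-D3(BJ)/def2-SVP in the gas phase for the 4-bromophenyl member.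

Now look at the saddle point itself. Charges are IAO charges and bond orders are Wiberg bond orders in the IAO basis, at B3LYP-D3(BJ)/def2-SVP. Where on the path does it stand? The transition state is central in all four members.

How long are the two new bonds at that point? The optimised structures show 2.03 Å for C5-C1 and 2.04 Å for C6-O8 at the transition state of the fluoro member, then 2.01 Å for C5-C1 and 2.04 Å for C6-O8 at the transition state of the 3-fluorophenyl member. Alongside these stand 2.03 Å for C5-C1 and 2.03 Å for C6-O8 at the transition state of the pentafluorophenyl member and 2.00 Å for C5-C1 and 2.05 Å for C6-O8 at the transition state of the 4-bromophenyl member.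

One quantity remains, the charge on the aldehyde carbon, the reacting atom bonded directly to the carbon that carries the varied group. What does each member have there? For the fluoro and 3-fluorophenyl aldehydes, the calculation has C1 with a charge of 0.15 e at the transition state of the fluoro member and C1 with a charge of 0.17 e at the transition state of the 3-fluorophenyl member. Beside them are C1 with a charge of 0.17 e at the transition state of the pentafluorophenyl member and C1 with a charge of 0.17 e at the transition state of the 4-bromophenyl member.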